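Let us start with what is drawn on the board. The reactant is `[H]/N=C(/NC(C)=O)OO`, and with labels it reads `[H]/N=[C:8](\[O:5]O)[NH:3][C:6](C)=O`. C8 is the carbon in the middle: it carries an imine nitrogen, the hydroperoxy oxygen O5, and the nitrogen N3. N3 bears one hydrogen and the acetyl carbon C6, which has its methyl group and its carbonyl oxygen. O5 has a hydroxyl oxygen as its other neighbour. The products are `C[C:6](=O)[O:5]O` and `N=[C:8]=[NH:3]`. To get there, C6-O5 forms, N3-C6 breaks and C8-O5 breaks, and N3-C8 rises to a double bond. The four reacting atoms C8, O5, C6 and N3 make up a ring of four atoms at the transition state.

What would one expect from the structures alone? The forecaster reasoned that the carbonyl carbon is electrophilic and that the peroxy oxygen is a good nucleophile, so the new bond from oxygen to the acetyl carbon should be made before the bond from that carbon to nitrogen gives way. It reasoned that the nitrogen lone pair would then rebuild a double bond to the central carbon, and that this push would expel both the acetyl carbon and the oxygen. The forecaster pictured an addition-like portion and then an elimination-like portion through one saddle, so it expected two stages. For the height of the barrier, the forecaster thought that a small cyclic transition state and a cumulated product should make the step costly, while the good nucleophile and the willing leaving group should keep the cost in bounds. With one bond made and two cleavages still pending, the saddle was expected to be central on the coordinate.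

Now we walk along the path. Two conventions before any number: energies are given in electronic energy at B3LYP-D3(BJ)/def2-SVP in the gas phase, unless something else is named, and a barrier is counted from the minimum at the reactant end of the path. Likewise, the bond orders are of Wiberg's kind, in the IAO basis and the charges are IAO charges.

We look at where the three bonds stand at the reactant end of the stretch, with O5 still on C8 and C6 still on N3. In the calculation, 1% into the stretch of the path in which the bonds change, the electronic energy at B3LYP-D3(BJ)/def2-SVP in the gas phase stands at 12.1 kcal/mol above the minimum at the reactant end of the path; C6-O5 is 2.53 Å long (bond order 0.02), N3-C6 is 1.43 Å long (1.00), C8-O5 is 1.40 Å long (0.93).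

Next we want the top of the profile, and there the thing to watch is the four-atom ring itself, with all three changing bonds side by side. The transition state comes at 67% of the stretch of the path in which the bonds change. At that place, 67% into the stretch of the path in which the bonds change, the electronic energy at B3LYP-D3(BJ)/def2-SVP in the gas phase stands at 49.4 kcal/mol above the minimum at the reactant end of the path; C6-O5 is 1.64 Å long (bond order 0.61), N3-C6 is 1.67 Å long (0.61), C8-O5 is 1.99 Å long (0.27).

How do the three bonds compare there? For the old bond of oxygen against the new one, at the transition state, C8-O5 is further along than C6-O5. Set against the acyl-nitrogen bond, C8-O5 is further along than N3-C6 at the transition state.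

What about the location of the saddle on the way? The blind forecast that the transition state would be central holds: judged by how far the bond changes have come, the transition state is central.

As to the sequence, the forecast that C6-O5 would change before N3-C6 along the path has the numbers leaning in its favour: they put C6-O5 ahead, its bond order having changed more by the transition state, though not by enough on every measure for a firm call. On the shape of the path, the forecast that the path would run in two stages does not hold: the path runs in one stage.

That leaves the height. The path's own maximum corresponds to a barrier of 49.4 kcal/mol in electronic energy above the minimum at the reactant end of the path at B3LYP-D3(BJ)/def2-SVP in the gas phase. A single point on the same geometries yields a barrier of 49.5 kcal/mol in electronic energy above the minimum at the reactant end of the path at ωB97M-V/def2-TZVP//B3LYP-D3(BJ)/def2-SVP in the gas phase. The blind forecast of 34.0 kcal/mol for the barrier in electronic energy above the minimum at the reactant end of the path at B3LYP-D3(BJ)/def2-SVP in the gas phase came out 15.4 kcal/mol too low.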